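The question is what "the barrier" of this step means and how high it is. In the reaction `C=CC[N+:8](=[CH2:3])[O-:2].C[C:6](C1CC1)=[CH2:7]>>C=CC[N:8]1[CH2:3][CH2:7][C@:6](C)(C2CC2)[O:2]1`, N8 carries an allyl group, a double bond to the methylene carbon C3 and a single bond to the negatively charged oxygen O2. In the other partner, C6 carries a methyl group and a cyclopropyl group, and its double bond runs to the methylene end C7. Two bonds form, C3-C7 and O2-C6, while C3-N8 and C7-C6 each drop to a single bond. The product holds a five-membered ring of N8, C3, C7, C6 and O2.

As drawn, from left to right, this step is a 1,3-dipolar cycloaddition of a nitrone to an alkene.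

The transition state is exo, with methyl as the reference group. The forecaster reasoned that the two groups on C6 would raise the barrier somewhat at the forming O2-C6 bond. The forecaster argued that two pi bonds would become two sigma bonds in a new ring, and that the quaternary centre at C6 would temper that gain slightly.

The setting, unless another is named: electronic energy, ωB97M-V/def2-TZVP//B3LYP-D3(BJ)/def2-SVP, the gas phase, with a barrier measured from the separated molecules. The calculation gives an 11.9 kcal/mol barrier in electronic energy above the separated molecules at ωB97M-V/def2-TZVP//B3LYP-D3(BJ)/def2-SVP in the gas phase. The blind forecast of 15.0 kcal/mol for the barrier in electronic energy above the separated molecules at ωB97M-V/def2-TZVP//B3LYP-D3(BJ)/def2-SVP in the gas phase came out 3.1 kcal/mol too high.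

Zero-point energy comes next, with a 13.2 kcal/mol barrier in electronic energy with zero-point energy above the separated molecules at ωB97M-V/def2-TZVP//B3LYP-D3(BJ)/def2-SVP in the gas phase. Enthalpy brings a 12.6 kcal/mol barrier in enthalpy above the separated molecules at ωB97M-V/def2-TZVP//B3LYP-D3(BJ)/def2-SVP in the gas phase. Free energy then shows a 26.7 kcal/mol barrier in free energy (harmonic, 1 atm) above the separated molecules at ωB97M-V/def2-TZVP//B3LYP-D3(BJ)/def2-SVP in the gas phase. The treatment of low modes after Grimme places each vibration's entropy between that of a harmonic oscillator and that of a free rotor, the closer to the rotor the softer the vibration, while zero-point energy and enthalpy stay harmonic. That treatment yields a 27.0 kcal/mol barrier in free energy (low modes after Grimme, 1 atm) above the separated molecules at ωB97M-V/def2-TZVP//B3LYP-D3(BJ)/def2-SVP in the gas phase. A different standard state gives a 24.8 kcal/mol barrier in free energy (harmonic, 1 M) above the separated molecules at ωB97M-V/def2-TZVP//B3LYP-D3(BJ)/def2-SVP in the gas phase. With both changes the saddle point stands at a 25.1 kcal/mol barrier in free energy (low modes after Grimme, 1 M) above the separated molecules at ωB97M-V/def2-TZVP//B3LYP-D3(BJ)/def2-SVP in the gas phase.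

From where is the barrier counted? Counted from the complex of the two partners the barrier in electronic energy at B3LYP-D3(BJ)/def2-SVP in the gas phase is 9.5 kcal/mol higher than counted from the separated molecules. One caution: in a basis of this size each partner borrows the other's basis functions once the two are close, which lowers the complex and the transition state by a few kcal/mol against the separated molecules (basis-set superposition).

The same saddle point stands at an 18.8 kcal/mol barrier in electronic energy above the complex of the two partners at ωB97M-V/def2-TZVP//B3LYP-D3(BJ)/def2-SVP in the gas phase. Enthalpy brings a 17.9 kcal/mol barrier in enthalpy above the complex of the two partners at ωB97M-V/def2-TZVP//B3LYP-D3(BJ)/def2-SVP in the gas phase. Free energy shows a 20.5 kcal/mol barrier in free energy (harmonic, 1 atm) above the complex of the two partners at ωB97M-V/def2-TZVP//B3LYP-D3(BJ)/def2-SVP in the gas phase. The low-mode treatment yields a 20.0 kcal/mol barrier in free energy (low modes after Grimme, 1 atm) above the complex of the two partners at ωB97M-V/def2-TZVP//B3LYP-D3(BJ)/def2-SVP in the gas phase.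

Now the end of the step. The blind forecast of -28.0 kcal/mol for the reaction energy in electronic energy between the separate, relaxed molecules of the two sides at ωB97M-V/def2-TZVP//B3LYP-D3(BJ)/def2-SVP in the gas phase came out 10.9 kcal/mol too high. The two sides show a reaction energy that comes to -38.9 kcal/mol in electronic energy between the separate, relaxed molecules of the two sides at ωB97M-V/def2-TZVP//B3LYP-D3(BJ)/def2-SVP in the gas phase. The path shows a reaction energy that comes to -29.0 kcal/mol in electronic energy between the minima at the two ends of the path at ωB97M-V/def2-TZVP//B3LYP-D3(BJ)/def2-SVP in the gas phase. The geometry level shows a reaction energy that comes to -22.1 kcal/mol in electronic energy between the minima at the two ends of the path at B3LYP-D3(BJ)/def2-SVP in the gas phase.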